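What can be read off the drawing before any energy is asked for? The reactant `C=N[C:8]12N[C:5]1(C)[N:6]=[CH:2]2` is bicyclic. C8 and C5 are the two carbons shared by both rings. On one side they are bridged by a nitrogen that bears a hydrogen, which gives a ring of three atoms as drawn. On the other side they are joined through N6 and C2, which gives a ring of four atoms holding an imine. C8 also carries a methyleneamino group outside the rings, and C5 carries a methyl group. In the product `C=N[c:8]1[nH][c:5](C)[n:6][cH:2]1` the same five ring atoms make up one ring. The bond that has to go is C8-C5, which breaks.

The forecaster reasoned that cutting the shared bond opens both small rings at once and leaves a fully conjugated ring. It reasoned that the lone pair of the bridging nitrogen should feed into the stretching bond, and that the imine nitrogen and the methyleneamino group could take up what the bond releases. From this help on both sides a barrier below that of an all-carbon analogue was expected. The forecaster judged that the step would release a great deal of energy, so the saddle point should look like the reactant. It also thought that bond breaking and flattening would be one motion, so the path should have no intermediate.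

Two conventions have to be known before any number can be weighed. For the energies, barriers are counted from the minimum at the reactant end of the path; unless something else is named they are given in electronic energy, in the gas phase, at B3LYP-D3(BJ)/def2-SVP. For the state of the bond, bond orders are Wiberg bond orders in the IAO basis.

How does the shared bond stand on the way up? In the calculation, at 26% of the stretch of the path in which the bonds change the electronic energy at B3LYP-D3(BJ)/def2-SVP in the gas phase is 5.5 kcal/mol above the minimum at the reactant end of the path, with C8-C5 at 1.61 Å (bond order 0.73).

The next thing a sceptic needs is the position of the summit. On the computed path, the transition state comes at 68% of the stretch of the path in which the bonds change. As to that position, the blind forecast that the transition state would be early does not hold: judged by how far the bond changes have come, the transition state is late.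

What is left of the bond once the summit is passed? There, at 77% of the stretch of the path in which the bonds change the electronic energy at B3LYP-D3(BJ)/def2-SVP in the gas phase is 10.2 kcal/mol above the minimum at the reactant end of the path, with C8-C5 at 1.88 Å (bond order 0.31).

Does anything interrupt the course between these points? The blind forecast that the path would run in one stage holds: the path has a single stage.

How high is the summit itself? The path's own level gives a barrier in electronic energy above the minimum at the reactant end of the path at B3LYP-D3(BJ)/def2-SVP in the gas phase that comes to 10.5 kcal/mol. A single-point energy on the same geometries yields a barrier in electronic energy above the minimum at the reactant end of the path at ωB97M-V/def2-TZVP//B3LYP-D3(BJ)/def2-SVP in the gas phase that comes to 15.9 kcal/mol. On the height, the blind forecast of 18.0 kcal/mol for the barrier in electronic energy above the minimum at the reactant end of the path at B3LYP-D3(BJ)/def2-SVP in the gas phase lies 7.5 kcal/mol over the calculated value.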